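`C[C:8]1=[C:10](Br)[C@@:9]2(C(F)(F)F)[C:1](=O)[O:2][C@@H:11]1[CH:5]=[CH:3]2>>O=[C:1]=[O:2].C[c:8]1[cH:11][cH:5][cH:3][c:9](C(F)(F)F)[c:10]1Br`

`C[C:8]1=[C:10](Br)[C@@:9]2(F)[C:1](=O)[O:2][C@@H:11]1[CH:5]=[CH:3]2>>O=[C:1]=[O:2].C[c:8]1[cH:11][cH:5][cH:3][c:9](F)[c:10]1Br`

The two reactions drawn here belong to one class: read from left to right, each is a retro-Diels-Alder loss of carbon dioxide from the bicyclic adduct of a 2-pyrone and an alkyne.

Common to the trifluoromethyl member and the fluoro member is the bicyclic skeleton. Two bridgehead carbons, C9 and C11, are joined by three bridges of two atoms each. One bridge is the lactone unit through C1 and O2, with C1 carrying the carbonyl oxygen. The second is an alkene through C3 and C5, with a hydrogen on each carbon. The third is an alkene through C10 and C8, with bromine on C10 and a methyl group on C8. C11 carries a hydrogen.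

In each reaction two bonds break, C9-C1 and C11-O2, and no bond forms between atoms that are apart in the reactant. The O2-C1 bond rises to a double bond. The lactone bridge leaves as carbon dioxide. The six carbons C9, C10, C8, C11, C5 and C3 already form a ring in the adduct, and in the second product this ring is a benzene ring. Bromine on C10 stands between the methyl group on C8 and the substituent on C9.

The one group that is changed is that substituent: a trifluoromethyl group in the trifluoromethyl member, a fluorine atom in the fluoro member. It sits on C9, a reacting atom that loses a bond.

The numbers compared are electronic energies in the gas phase; a barrier means, for both members, the height above the reactant at its lowest located minimum; the geometries come from B3LYP-D3(BJ)/def2-SVP for both levels; no lower barrier is named where the two lie within 1.0 kcal/mol.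

At B3LYP-D3(BJ)/def2-SVP, the trifluoromethyl member has a barrier of 15.9 kcal/mol and the fluoro member one of 14.5 kcal/mol; between the two lies a gap of 1.4 kcal/mol, the fluoro member being the lower.

The barriers at B3LYP-D3(BJ)/def2-TZVP are 14.2 kcal/mol for the trifluoromethyl member and 12.9 kcal/mol for the fluoro member; between the two lies a gap of 1.3 kcal/mol, the fluoro member being the lower.

The barriers move by -1.7 kcal/mol for the trifluoromethyl member and by -1.6 kcal/mol for the fluoro member between B3LYP-D3(BJ)/def2-SVP and B3LYP-D3(BJ)/def2-TZVP: the gap (the fluoro member's barrier less the trifluoromethyl member's) goes from -1.4 kcal/mol to -1.3 kcal/mol and so moves by 0.1 kcal/mol.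

For the 329 pairs counted in this class, which 247 reactions make up, a gap moves by 0.2 kcal/mol in the median where a barrier moves by 1.6 kcal/mol (sizes alone), and by 0.3 kcal/mol or less in eight pairs of ten; the order that is called at B3LYP-D3(BJ)/def2-SVP, in 129 pairs, stands at B3LYP-D3(BJ)/def2-TZVP in 111, is turned round in none and is too close to call in 18; this pair is among those counted.

For a further pair of this class, take the gap at B3LYP-D3(BJ)/def2-SVP as the estimate of the gap at B3LYP-D3(BJ)/def2-TZVP, usually to within 0.3 kcal/mol; a barrier by itself moves by 1.6 kcal/mol in the median, at least twice as far as a gap (0.2 kcal/mol); these numbers leave aside how near either level comes to the truth.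

Here the gap moves by 0.1 kcal/mol, which is within the allowance of 0.3 kcal/mol; and the order stands: the lower barrier is the fluoro member's at B3LYP-D3(BJ)/def2-SVP and at B3LYP-D3(BJ)/def2-TZVP.

How often such an estimate holds was counted on some computed cases of the class; for further cases it may hold less often.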